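What changes at the reacting atoms of this step, and how high is its barrier? On the left stand two molecules, each with a methyl group on a carbonyl carbon: `C[C:5](=[O:3])[CH:10]=[C:8]=[O:9].C[C:4](c1ccc([N+](=O)[O-])cc1)=[O:2]>>C[C:5]1=[CH:10][C:8](=[O:9])[O:2][C@:4](C)(c2ccc([N+](=O)[O-])cc2)[O:3]1`. As drawn, from left to right, this step is a [4+2] cycloaddition of an alpha-oxoketene with a carbonyl compound to a 1,3-dioxin-4-one.

In `C[C:5](=[O:3])[CH:10]=[C:8]=[O:9]` the methyl group sits on C5, which carries the oxygen O3 by a double bond. C5 is joined by a single bond to C10, a carbon bearing one hydrogen. C10 is doubly bonded to C8, the ketene carbon, whose other double bond goes to O9. The chain O3, C5, C10, C8 has four atoms, and its two ends, O3 and C8, are the atoms that take up new bonds. In `C[C:4](=[O:2])c1ccc([N+](=O)[O-])cc1` C4 carries the methyl group and a benzene ring and is doubly bonded to O2; the nitro group stands on the ring carbon para to C4. C4 and O2 are the two atoms of this molecule that react.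

Two bonds form, O3-C4 and C8-O2, each joining one molecule to the other. O3-C5 drops to a single bond. C10-C8 drops to a single bond. C4-O2 drops to a single bond. C5-C10 rises to a double bond. C8-O9 is drawn as a double bond on both sides of the arrow.

The new ring has six atoms: O3, C4, O2, C8, C10 and C5. C4 now bears two ring oxygens, the methyl group and the benzene ring, and is drawn with one defined configuration. C8 now bears O2 and O9.

Electronic energies in the gas phase, barriers from the complex of the two partners; both levels on geometries from B3LYP-D3(BJ)/def2-SVP. Counted from the separated molecules this step's barrier at B3LYP-D3(BJ)/def2-SVP is negative, -2.3 kcal/mol: the two first bind to a complex 10.8 kcal/mol below them, and the saddle point still lies below where they started; so the barriers here count from that complex. The depth of the complex is no sharp number here: in a double-zeta basis close partners borrow each other's basis functions, and that lowers both the complex and the transition state by a few kcal/mol against the separated molecules. This step's barrier is 8.5 kcal/mol at B3LYP-D3(BJ)/def2-SVP and 9.9 kcal/mol at B3LYP-D3(BJ)/def2-TZVP: it moves by +1.4 kcal/mol. Over 248 steps of the class, computed alike, that change has a median of +1.7 kcal/mol; its middle eight tenths run from +0.8 kcal/mol to +2.4 kcal/mol: this step lies inside that span. For a next step of this class computed alike: add the class's median to the barrier at B3LYP-D3(BJ)/def2-SVP and allow for 0.9 kcal/mol: in eight of ten or more of these steps the sum lay that near the barrier at B3LYP-D3(BJ)/def2-TZVP. For this step too the sum came within the allowance: 10.2 kcal/mol, 0.3 kcal/mol from its barrier at B3LYP-D3(BJ)/def2-TZVP; without the median added the miss is 1.4 kcal/mol; this step is itself among the 248 steps counted.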